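Question: for the ring opening of `[H]/N=[C:4]1\[CH-:6][CH2:5][N+:9]1(N)N` to `[H]/N=[C:4](\[CH:6]=[CH2:5])[N:9](N)N`, name the bonds that change and follow the step along its path from the reactant end to the product end.

One bond has to be broken and none has to be made. N9-C5 breaks. In the drawn structures C6-C5 rises to a double bond. The whole change is written as `[H]/N=[C:4]1\[CH-:6][CH2:5][N+:9]1(N)N>>[H]/N=[C:4](\[CH:6]=[CH2:5])[N:9](N)N`.

The reactant is a ring of four atoms: C4, C6, C5 and N9. N9 carries a formal positive charge and two amino groups outside the ring. C6 carries a formal negative charge and sits between C4 and the methylene carbon C5. C4 bears the imine nitrogen outside the ring. In the product the ring is gone, both formal charges are gone, and N9 remains attached to C4 alone, while C6 and C5 make up a vinyl group on C4. The reacting atoms are the four ring atoms themselves, so the transition state holds a ring of four atoms.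

Three things are open. How long is the breaking bond at a point on the climb, and what is the energy there? Where on the path does the transition state lie? How high is the barrier?

Two conventions come in at this place. On bonding, by bond order is meant the Wiberg bond order in the IAO basis. On energies, what follows is electronic energy at B3LYP-D3(BJ)/def2-SVP in the gas phase wherever nothing else is named, with each barrier counted from the minimum at the reactant end of the path.

The answer now walks the path. The thing to watch in the molecule is the distance between the ammonium nitrogen and the methylene carbon, along with the bond order that goes with it. On the reactant side of the summit the calculation gives one such view: 26% into the stretch of the path in which the bonds change, the electronic energy at B3LYP-D3(BJ)/def2-SVP in the gas phase stands at 12.1 kcal/mol above the minimum at the reactant end of the path; N9-C5 is 1.81 Å long (bond order 0.68).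

Next comes the question of how the bond changes are spread over the path. The calculation finds that along the path the bonds change in one stage.

Where does the summit lie? According to the calculation, the transition state comes at 38% of the stretch of the path in which the bonds change. A second way of placing it looks at the bonds themselves: judged by how far the bond changes have come, the transition state is central. For the breaking bond in particular, the calculation finds that N9-C5 reaches half of its change at 46% of the stretch of the path in which the bonds change.

How high is the summit? The path's own level gives a barrier of 13.7 kcal/mol in electronic energy above the minimum at the reactant end of the path at B3LYP-D3(BJ)/def2-SVP in the gas phase. A single-point energy on the same geometries gives a barrier of 18.2 kcal/mol in electronic energy above the minimum at the reactant end of the path at ωB97M-V/def2-TZVP//B3LYP-D3(BJ)/def2-SVP in the gas phase.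

What remains is the product end. There the ring is to be looked at once again: the same nitrogen and the same carbon, now as the amino-substituted nitrogen of an amidine-type chain and the terminal carbon of a vinyl group. Close to the end of the stretch the calculation places the atoms as follows: 97% into the stretch of the path in which the bonds change, the electronic energy at B3LYP-D3(BJ)/def2-SVP in the gas phase stands at -8.5 kcal/mol above the minimum at the reactant end of the path; N9-C5 is 2.36 Å long (bond order 0.06).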